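Which bonds have to be made and broken in `C[Si](C)(C)[C:7]1=[C:5](Cl)[C:9](=O)[C:6](=[O:4])[N:1]1C>>C[Si](C)(C)/[C:7](=[N:1]\C)[C:5](Cl)=[C:9]=O.[C-:6]#[O+:4]`?

As drawn, from left to right, this step is a loss of carbon monoxide from a pyrrole-2,3-dione to an imidoylketene.

Which bonds does the drawing change by breaking them? N1-C6 and C6-C9 are the two that break, and the drawing has no bond forming between atoms that were apart.

What stands around those bonds in the reactant? `C[N:1]1[C:6](=[O:4])[C:9](=O)[C:5](Cl)=[C:7]1[Si](C)(C)C` is a five-membered ring of one nitrogen and four carbons. N1 carries a methyl group and is bonded to C6 and C7. C6 holds O4 by a double bond, and its ring neighbour C9 holds an oxygen of its own in the same way. C5 carries the chlorine and is double-bonded to C7, which carries the trimethylsilyl group.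

What do the broken bonds give? The two-atom product `[C-:6]#[O+:4]` consists of C6 and O4, and C6-O4 rises to a triple bond. The open chain `C/[N:1]=[C:7](/[C:5](Cl)=[C:9]=O)[Si](C)(C)C` has N1-C7 risen to a double bond and C5-C7 dropped to a single bond. C9-C5 rises to a double bond, which gives the chain its ketene end at C9.

One level serves throughout, B3LYP-D3(BJ)/def2-SVP, and the energies are electronic; a barrier is counted from the reactant at its lowest located minimum; a solvent model enters by single points alone, on the geometries optimised in the gas phase.

This step's barrier is 54.7 kcal/mol in the gas phase and 57.6 kcal/mol in a conductor-like polarizable continuum model of toluene: the change of medium shifts the barrier by +2.9 kcal/mol.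

Among the steps counted for the class, 245 in all, eight of ten shifts lie from +2.1 kcal/mol to +3.2 kcal/mol, around a median of +2.8 kcal/mol; this step, itself counted, lies within that span.

If a further step of this class is in question, the barrier in the conductor-like model of toluene is estimated as the one in the gas phase plus 2.8 kcal/mol; the margin that goes with the estimate is 0.7 kcal/mol (so far does the span reach from its median); the margin takes up the spread of the shift: how near a continuum model comes to a real solvent is another matter.

This step's barrier by the rule is 54.7 kcal/mol plus 2.8 kcal/mol, which is 57.5 kcal/mol, while the conductor-like model of toluene gives 57.6 kcal/mol, so that 0.1 kcal/mol lies between the two, inside the margin; had nothing been added, 2.9 kcal/mol would lie between the two.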